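How high is the barrier of the step `FC(F)(F)/[N:6]=[CH:3]/[C:1]1=[C:5]([CH3:9])CCC1>>FC(F)(F)[NH:6]/[CH:3]=[C:1]1/CCC[C:5]1=[CH2:9]`, and which of its several correct values belongs to which kind of energy and which starting point?

The trifluoromethyl group sits on N6, and C3 carries one hydrogen and joins N6 to C1. C1 is doubly bonded to C5, and C5 bears the methyl carbon C9. The drawn ring has five atoms. H9 must leave C9 and go to N6: H9-N6 forms and H9-C9 breaks. C9-C5 rises to a double bond, C1-C3 rises to a double bond, C5-C1 drops to a single bond and C3-N6 drops to a single bond.

As drawn, from left to right, this step is a [1,5] sigmatropic shift of hydrogen from a methyl group, cis to the imine carbon and facing the lone pair of nitrogen, to the nitrogen of a 1-azadiene, giving a dienamine.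

The forecaster mistook the methyl group, which is allylic, for an unactivated one, and reasoned that the transition state must stretch a strong carbon-hydrogen bond on that group and bend the chain. The forecaster thought that the strong bond forming at nitrogen should ease the step. It expected the trifluoromethyl group to make N6 a weaker acceptor of hydrogen and to offset part of that gain. For the end point, the forecaster reasoned that the product trades a strong carbon-nitrogen double bond and an internal ring alkene for two less stabilized double bonds. It expected the trifluoromethyl group to drain the nitrogen lone pair and to leave little enamine conjugation. The step should therefore run uphill.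

Energies are given in electronic energy at ωB97M-V/def2-TZVP//B3LYP-D3(BJ)/def2-SVP in the gas phase and a barrier is counted from the reactant at its lowest located minimum, unless something else is named.

The bare electronic energy comes first, and the calculation gives a barrier of 34.3 kcal/mol at ωB97M-V/def2-TZVP//B3LYP-D3(BJ)/def2-SVP in the gas phase, in electronic energy, above the reactant at its lowest located minimum. The blind forecast of 33.0 kcal/mol for the barrier in electronic energy above the reactant at its lowest located minimum at ωB97M-V/def2-TZVP//B3LYP-D3(BJ)/def2-SVP in the gas phase lies 1.3 kcal/mol under the calculated value and counts as a hit.

The next kind of energy brings in the zero-point term, with a barrier of 31.4 kcal/mol at ωB97M-V/def2-TZVP//B3LYP-D3(BJ)/def2-SVP in the gas phase, in electronic energy with zero-point energy, above the reactant at its lowest located minimum. The enthalpy of activation is the enthalpy of the saddle point minus that of the reactant, so it holds the zero-point term, the thermal energy of both structures and the pressure-volume term. For the enthalpy the calculation returns a barrier of 30.7 kcal/mol at ωB97M-V/def2-TZVP//B3LYP-D3(BJ)/def2-SVP in the gas phase, in enthalpy, above the reactant at its lowest located minimum. Then comes a barrier of 32.1 kcal/mol at ωB97M-V/def2-TZVP//B3LYP-D3(BJ)/def2-SVP in the gas phase, in free energy (harmonic, 1 atm), above the reactant at its lowest located minimum. The treatment of the low modes enters with a barrier of 32.1 kcal/mol at ωB97M-V/def2-TZVP//B3LYP-D3(BJ)/def2-SVP in the gas phase, in free energy (low modes after Grimme, 1 atm), above the reactant at its lowest located minimum. The change of standard state closes this series, with a barrier of 32.1 kcal/mol at ωB97M-V/def2-TZVP//B3LYP-D3(BJ)/def2-SVP in the gas phase, in free energy (low modes after Grimme, 1 M), above the reactant at its lowest located minimum.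

The remaining question is where the count starts. A second zero is available, and from it the climb stands at a barrier of 31.4 kcal/mol at ωB97M-V/def2-TZVP//B3LYP-D3(BJ)/def2-SVP in the gas phase, in electronic energy, above the minimum at the reactant end of the path.

Where the step leads is the last point. The step closes with a reaction energy of 7.7 kcal/mol at ωB97M-V/def2-TZVP//B3LYP-D3(BJ)/def2-SVP in the gas phase, in electronic energy, between the reactant and the product, each at its lowest located minimum. The blind forecast of 6.0 kcal/mol for the reaction energy in electronic energy between the reactant and the product, each at its lowest located minimum at ωB97M-V/def2-TZVP//B3LYP-D3(BJ)/def2-SVP in the gas phase lies 1.7 kcal/mol under the calculated value and counts as a hit. The path has a reaction energy of 5.2 kcal/mol at ωB97M-V/def2-TZVP//B3LYP-D3(BJ)/def2-SVP in the gas phase, in electronic energy, between the minima at the two ends of the path. The geometry method gives a reaction energy of 5.0 kcal/mol at B3LYP-D3(BJ)/def2-SVP in the gas phase, in electronic energy, between the minima at the two ends of the path.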